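A: In `O[C@](C)(C/C=C/C(O)(C)C)[CH:2]=[CH2:5].C1CCCCC1[C:3]#[N+:7][O-:6]>>C(/C(C)(C)O)=C\C[C@](O)(C)[C@H:2]1[CH2:5][C:3](C2CCCCC2)=[N:7][O:6]1` the bonds to make are C5-C3 and C2-O6. Nothing is drawn as breaking outright, but C5-C2 becomes single, and C3-N7 is drawn triple on the left and double on the right.

B: As drawn, the step is a cycloaddition of a nitrile oxide to a terminal alkene. What sits on the reacting atoms?

A: In the substrate, C5 is a terminal methylene carbon. C2 carries one hydrogen and a carbon bearing a methyl group and a hydroxyl group. In the cyclohexyl nitrile oxide, C3 carries the cyclohexyl ring, and O6 is the formally negative oxygen on the formally positive N7.

B: The product holds a five-membered ring. C5-C3 and C2-O6 both lie in it. How far apart are those atoms at the saddle point, and are the two distances alike?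

B: Now the energies. What is the basis for them?

A: For the energies, counting starts at the complex of the two partners, with gas-phase electronic energy. The source of structures and energies is OrbMol v2 (a neural network potential). The potential imitates ωB97M-V/def2-TZVPD. A small network taught on like steps at the potential's target DFT level corrected geometries and energies alike.

A: The saddle point shows lengths of 2.15 Å for C5-C3 and 2.37 Å for C2-O6 at the saddle.

B: And in the ring itself?

A: The ring carries a C5-C3 distance of 1.50 Å in the path's last minimum and a C2-O6 distance of 1.45 Å at the product end of the path.

B: How much bonding is there at the transition state? Which of the two new bonds has come further?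

A: Here charges and Wiberg bond orders were computed with GFN2-xTB. The new pair has a C5-C3 bond order of 0.27 at the saddle and a C2-O6 bond order of 0.17.

B: What about the links within the partners?

A: There we find a C5-C2 bond order of 1.70, a C3-N7 bond order of 2.13 and an N7-O6 bond order of 1.31.

B: Which partner gives up charge?

A: On charge, the substrate has given up electron density at the saddle point, and the cyclohexyl nitrile oxide has taken up electron density at the saddle point.

B: How high is the barrier?

A: The calculation finds a 19.3 kcal/mol barrier. The barrier starts from one conformer and arrangement of the partners, and a lower one may exist.

B: And on the product side?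

A: This step has a -40.7 kcal/mol reaction energy from start to end of the path. Not drawn is a hydrogen bond at the start and at the transition state, from a hydroxyl hydrogen of the substrate to O6. A hydrogen bond that is not drawn joins a hydroxyl hydrogen to O6 at all three points.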